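The phenoxy member is drawn as `O=[c:5]1[o:6][n:4][c:2](-[c:3]2ccc(Oc3ccccc3)nc2)[o:1]1>>O=[C:5]=[O:6].c1ccc(Oc2cc[c:3]([N:4]=[C:2]=[O:1])cn2)cc1`, and the oxazol-2-yl member as `O=[c:5]1[o:6][n:4][c:2](-[c:3]2ccc(-c3ncco3)nc2)[o:1]1>>O=[C:5]=[O:6].c1coc(-c2cc[c:3]([N:4]=[C:2]=[O:1])cn2)n1`. One class holds both reactions shown: taken from left to right as drawn, either one is a loss of carbon dioxide from a dioxazolone to an isocyanate (the Lossen type). The reacting core is the same in both members. Each left-hand side is one molecule, a five-membered dioxazolone ring joined through a carbon-carbon bond to a pyridine ring. The dioxazolone ring runs O1, C2, N4, O6, C5 and back to O1; C5 carries an exocyclic oxygen, and C2 carries C3, a carbon of the pyridine ring. Each right-hand side is two molecules: carbon dioxide, made up of C5, O6 and the exocyclic oxygen, and an isocyanate, in which C3 carries N4, N4 is double-bonded to C2, and C2 is double-bonded to O1. One bond is new: C3-N4. Three bonds are gone: C3-C2, N4-O6 and C5-O1. C2-O1 and O6-C5, single bonds in the ring on the left-hand side, are double bonds on the right-hand side. The one group that is changed is the substituent on the pyridine ring: the phenoxy member has a phenyl ring joined through an oxygen atom, and the oxazol-2-yl member has an oxazole ring joined directly through the carbon between its oxygen and its nitrogen. On the left-hand side and the right-hand side alike, this group stands on the pyridine carbon beside the ring nitrogen, para to C3: on none of the atoms whose bonds change, and next to none of them. One definition serves both members: right-hand side less left-hand side, taken between the separate, relaxed molecules of the two sides; the four reaction energies are electronic energies, computed for the gas phase; lower means more negative or less positive, and a lower member is named only where the two differ by more than 1.0 kcal/mol; the four numbers rest on the structures optimised at B3LYP-D3(BJ)/def2-SVP. The phenoxy member's reaction energy at B3LYP-D3(BJ)/def2-SVP amounts to -40.1 kcal/mol, the oxazol-2-yl member's to -42.0 kcal/mol; the oxazol-2-yl member's reaction energy is the lower of the two, by 1.9 kcal/mol. At B3LYP-D3(BJ)/def2-TZVP the reaction energy of the phenoxy member is -43.6 kcal/mol and that of the oxazol-2-yl member -45.7 kcal/mol; the two differ by 2.1 kcal/mol, with the oxazol-2-yl member the lower. On paper, the oxazol-2-yl member's reaction forwards and the phenoxy member's backwards add up to an exchange, whose energy is the oxazol-2-yl member's reaction energy less the phenoxy member's. Putting B3LYP-D3(BJ)/def2-TZVP in place of B3LYP-D3(BJ)/def2-SVP shifts the phenoxy member's reaction energy by -3.5 kcal/mol and the oxazol-2-yl member's by -3.7 kcal/mol: the difference goes from -1.9 kcal/mol to -2.1 kcal/mol, a change of 0.2 kcal/mol. For this class the count runs over 269 pairs, which draw on 190 reactions: this change of level shifts a reaction energy by 3.8 kcal/mol and the difference within a pair by 0.1 kcal/mol, median sizes; in eight pairs out of ten the difference changes by at most 0.3 kcal/mol; ranking is possible at B3LYP-D3(BJ)/def2-SVP for 104 pairs: at B3LYP-D3(BJ)/def2-TZVP the ranking comes out the same in 101, opposite in none, too close to call in 3; this pair is part of that count. In the case of one more pair from this class, the difference at B3LYP-D3(BJ)/def2-TZVP can be put equal to the one at B3LYP-D3(BJ)/def2-SVP, a rule that is off by 0.3 kcal/mol or less eight times out of ten; of the 104 ranked pairs the ranking survives in 101; for a single reaction energy the median shift is 3.8 kcal/mol, two times the difference's 0.1 kcal/mol or more; agreement between the two settings is counted; the accuracy of either level is a separate matter. This pair's own difference changes by 0.2 kcal/mol between the two settings, within the rule's 0.3 kcal/mol; and the oxazol-2-yl member keeps the lower reaction energy from B3LYP-D3(BJ)/def2-SVP to B3LYP-D3(BJ)/def2-TZVP.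

How often such an estimate holds was counted on some computed cases of the class; for further cases it may hold less often.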